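For the step `C[Si:5](C)(C)[C@@H:6]1[CH:3]=[CH:7][CH:8]=[C:4]1C(F)F>>C[Si:5](C)(C)[C@H:3]1[CH:6]=[C:4](C(F)F)[CH:8]=[CH:7]1`, how high is the barrier, and what does the transition state look like?

The forecaster could see the drawn structures, the bonds that change, the level and the medium; it could see no number of the calculation. The drawing holds a five-membered carbon ring. In the reactant, the trimethylsilyl group stands on C6 through Si5, and C6 is the one saturated ring carbon. C6 is joined to C3 and to C4, and C4 bears the difluoromethyl group. The ring double bonds lie at C3-C7 and C8-C4. Reading across the arrow, Si5-C6 breaks and Si5-C3 forms. C6-C4 rises to a double bond, and C7-C8 rises to a double bond as well. C3-C7 drops to a single bond, and so does C8-C4.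

The step drawn here, read from left to right, is a [1,5]-sigmatropic shift of a silyl group around a cyclopentadiene ring.

The forecaster reasoned that the silicon would never come free and would slide across the ring with both bonds partly present at the transition state. It thought silicon large, polarisable and suited to bridging. The transition state should then be a nearly symmetric bridge above the C3 to C6 edge, central on the path. The forecaster expected a concerted shift with an excellent migrating group, and it guessed a barrier a bit above that of the bare ring owing to the substituent and to the cost in entropy of the tight bridge. It reasoned that both silicon-carbon distances should be stretched beyond a normal bond, with Si5-C3 slightly longer than Si5-C6.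

The saddle point in the calculation has a single imaginary frequency of 276i cm-1. Take the bond that breaks: the optimised structures give Si5-C6 measuring 1.95 Å at the reactant end of the path and then Si5-C6 measuring 2.24 Å at the transition state. The forecast of 2.30 Å for Si5-C6 is 0.06 Å longer than the calculated value and counts as a hit. The bond that forms comes next, with Si5-C3 measuring 1.95 Å at the product end of the path and then Si5-C3 measuring 2.21 Å at the transition state. The forecast of 2.35 Å for Si5-C3 is 0.14 Å longer than the calculated value and counts as a hit. Si5-C3 at the transition state, 2.21 Å, and Si5-C6, 2.24 Å, are about the same.

The charges are IAO charges and the bond orders are of Wiberg's kind, in the IAO basis, at B3LYP-D3(BJ)/def2-SVP. Around the ring stand C6-C4 with a bond order of 1.33 at the transition state and C7-C8 with a bond order of 1.48. The other pair of ring bonds comes with C3-C7 with a bond order of 1.32 and C8-C4 with a bond order of 1.38. The migrating silicon is held by Si5-C3 with a bond order of 0.39 and Si5-C6 with a bond order of 0.34. On the silicon itself, the calculation pairs a charge of 1.12 e on Si5 at the reactant end of the path with a charge of 1.14 e on Si5 at the transition state. The atom that carries the silicon in the reactant shows a charge of -0.36 e on C6 at the reactant end of the path beside a charge of -0.23 e on C6 at the transition state. Its neighbour across the shift shows a charge of -0.14 e on C3 at the reactant end of the path beside a charge of -0.24 e on C3 at the transition state.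

How far have the two bonds come? Si5-C3 stands at 52% of its change in bond order, and Si5-C6 stands at 56% of its change in bond order. On average the two forming and breaking bonds stand at 54% of their change in bond order. The blind forecast that the transition state would be central holds: the transition state is central. Si5-C6 and Si5-C3 are about equally far along at the transition state. Si5-C3 makes up 48% of the stretching of the two forming and breaking bonds in the imaginary mode, and Si5-C6 makes up 52% of the stretching of the two forming and breaking bonds in the imaginary mode. Along the path the bonds change in one stage, and along the path Si5-C6 and Si5-C3 change together.

That leaves the energies. For these, the level is ωB97M-V/def2-TZVP//B3LYP-D3(BJ)/def2-SVP in the gas phase and the energies are given in free energy (harmonic, 1 atm), unless something else is named; a barrier is counted from the minimum at the reactant end of the path. Next comes a reaction energy in free energy (harmonic, 1 atm) between the minima at the two ends of the path at ωB97M-V/def2-TZVP//B3LYP-D3(BJ)/def2-SVP in the gas phase that comes to 0.6 kcal/mol. The step itself has a 13.6 kcal/mol barrier in free energy (harmonic, 1 atm) above the minimum at the reactant end of the path at ωB97M-V/def2-TZVP//B3LYP-D3(BJ)/def2-SVP in the gas phase. The blind forecast of 15.0 kcal/mol for the barrier in free energy (harmonic, 1 atm) above the minimum at the reactant end of the path at ωB97M-V/def2-TZVP//B3LYP-D3(BJ)/def2-SVP in the gas phase lies 1.4 kcal/mol over the calculated value and counts as a hit.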